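`CO[B:3](OC)[CH2:6]/[CH:1]=[CH:9]/c1cccc(Cl)c1`

Reading this as a synthetic chemist, I start with what sits where. B3 carries two methoxy groups and is bonded to the methylene carbon C6. C6 is joined to C1, and C1 is double-bonded to C9, which carries the chlorophenyl ring and one hydrogen. The step as drawn is `CO[B:3](OC)[CH2:6]/[CH:1]=[CH:9]/c1cccc(Cl)c1>>CO[B:3](OC)[C@@H:9](c1cccc(Cl)c1)[CH:1]=[CH2:6]`. B3-C6 breaks and B3-C9 forms. In the drawing C1-C9 drops to a single bond and C6-C1 rises to a double bond. The methoxy groups and the ring stay where they are, and C9 ends up holding boron, the ring and a vinyl group.

The step drawn here, read from left to right, is a 1,3-borotropic shift of an allylboron compound.

From these structures the forecaster pictured boron reaching across the allyl unit toward C9. It expected the alkene electrons to flow back toward C6. The forecaster reasoned that the methoxy groups would feed the empty orbital on boron and push the barrier up. The forecaster expected the step to be somewhat uphill because the alkene would lose its conjugation with the chlorophenyl ring. It reasoned that such a step should have a late transition state. The forecaster argued that the two boron-carbon changes would be coupled through one three-centre interaction. It concluded that they would progress together in a single stage. The forecaster guessed a figure for the barrier as well.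

Now for the numbers. What follows is electronic energy at B3LYP-D3(BJ)/def2-SVP in the gas phase wherever nothing else is named, with each barrier counted from the minimum at the reactant end of the path. By bond order is meant the Wiberg bond order in the IAO basis, by charge the IAO charge.

On B3-C6 and B3-C9, at 3% of the stretch of the path in which the bonds change the electronic energy at B3LYP-D3(BJ)/def2-SVP in the gas phase is 17.6 kcal/mol above the minimum at the reactant end of the path, with B3-C9 at 2.49 Å (bond order 0.08), B3-C6 at 1.61 Å (0.88).

Where does the transition state lie? The transition state lies at 43% of the stretch of the path in which the bonds change. The blind forecast that the transition state would be late does not hold: judged by how far the bond changes have come, the transition state is central.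

The climb to that saddle point comes out as a barrier of 42.5 kcal/mol in electronic energy above the minimum at the reactant end of the path at B3LYP-D3(BJ)/def2-SVP in the gas phase. A second level gives a barrier of 41.4 kcal/mol in electronic energy above the minimum at the reactant end of the path at ωB97M-V/def2-TZVP//B3LYP-D3(BJ)/def2-SVP in the gas phase. On the height of the climb, the blind forecast of 30.0 kcal/mol for the barrier in electronic energy above the minimum at the reactant end of the path at B3LYP-D3(BJ)/def2-SVP in the gas phase lies 12.5 kcal/mol under the calculated value.

Do B3-C6 and B3-C9 change together or one after the other? The blind forecast that the two bonds would change together along the path is left without a verdict here. As for the shape of the path, the forecast that the path would run in one stage holds: along the path the bonds change in one stage.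

Back on the same two contacts, B3-C9 and B3-C6, at 76% of the stretch of the path in which the bonds change the electronic energy at B3LYP-D3(BJ)/def2-SVP in the gas phase is 29.2 kcal/mol above the minimum at the reactant end of the path, with B3-C9 at 1.62 Å (bond order 0.83), B3-C6 at 2.48 Å (0.11). At 76% of that stretch the path is not yet at its end: the energy there lies 24.2 kcal/mol above the minimum at the product end of the path. The calculation gives a reaction energy in electronic energy between the minima at the two ends of the path at B3LYP-D3(BJ)/def2-SVP in the gas phase that comes to 5.0 kcal/mol.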